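Question: for the step `C/[C:4]([C:5](=O)[C:9](N)(O)O)=[CH:1]/O>>C[C:4](=[C:5]=O)[CH:1](O)[C:9](N)(O)O`, how high is the barrier, how long are the two changing carbon-carbon bonds at the saddle point, and where along the path does the saddle point lie?

The forecaster could see the two drawn structures, the list of bonds that change, the method and the medium. It could see no energy, no distance and no bond order from the calculation.

What the drawings show is quickly told. In `C/[C:4]([C:5](=O)[C:9](N)(O)O)=[CH:1]/O` the carbon C9 carries an amino group and two hydroxyl groups and is bonded to the carbonyl carbon C5. C5 is bonded to C4, which bears a methyl group and is doubly bonded to C1, the carbon with the enol hydroxyl group. In `C[C:4](=[C:5]=O)[CH:1](O)[C:9](N)(O)O` C9 sits on C1. The bond C9-C5 breaks and the bond C9-C1 forms. C5-C4 rises to a double bond, and C4-C1 drops to a single bond. The reacting atoms C9, C5, C4 and C1 form a ring of four atoms at the transition state.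

The forecaster reasoned that a saturated carbon migrating across three carbons through such a ring has no easy orbital route, so the barrier should be large. It reasoned that the substituents on C9 and the hydroxyl group on C1 make both ends of the new bond rich in electrons, so that the two partners would be poorly matched, but the premise is mistaken: in the reactant C1 is the electron-poor β carbon of an enone, and the saturated C9 loses electron density to its heteroatoms. The forecaster thought that the carbonyl group would have to give up its conjugation with the enol double bond on the way. The forecaster judged the product to be the poorer structure in energy, and it expected a costly step to place the transition state late. At such a saddle point the forming bond should already be fairly short, and the breaking bond was expected to be the slightly longer of the two.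

Now to the calculated geometry, beginning with the bond that forms. The optimised saddle point has C9-C1 at 2.42 Å at the transition state, against C9-C1 at 1.54 Å at the product end of the path. The blind forecast of 2.05 Å for C9-C1 at the transition state came out 0.37 Å too short. The bond that breaks starts with C9-C5 at 1.56 Å at the reactant end of the path, and the saddle point shows C9-C5 at 2.18 Å at the transition state. On this distance, the forecast of 2.10 Å for C9-C5 came out 0.08 Å too short, which counts as a hit.

How far each bond has come is read from bond orders; bond orders are Wiberg bond orders in the IAO basis and charges are IAO charges, at B3LYP-D3(BJ)/def2-SVP. In the calculation, C9-C1 stands at 22% of its change in bond order at the transition state, while C9-C5 stands at 58% of its change in bond order. The two bonds of the chain that change their order show a C5-C4 bond order of 1.47 and a C4-C1 bond order of 1.16. On average the two forming and breaking bonds stand at 40% of their change in bond order. As to the place of the saddle point on the path, the blind forecast that the transition state would be late does not hold: the transition state is early.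

The energy remains. A convention is needed for it: barriers are counted from the minimum at the reactant end of the path; unless something else is named they are given in electronic energy, in the gas phase, at ωB97M-V/def2-TZVP//B3LYP-D3(BJ)/def2-SVP. Between its two ends the step has a reaction energy in electronic energy between the minima at the two ends of the path at ωB97M-V/def2-TZVP//B3LYP-D3(BJ)/def2-SVP in the gas phase that comes to 8.6 kcal/mol. The climb to the four-membered saddle point comes out as an 88.2 kcal/mol barrier in electronic energy above the minimum at the reactant end of the path at ωB97M-V/def2-TZVP//B3LYP-D3(BJ)/def2-SVP in the gas phase. The blind forecast of 48.0 kcal/mol for the barrier in electronic energy above the minimum at the reactant end of the path at ωB97M-V/def2-TZVP//B3LYP-D3(BJ)/def2-SVP in the gas phase came out 40.2 kcal/mol too low.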